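Look at the reaction as drawn, `[CH:8]#[N+:3][O-:9].O=C1CCC[CH:4]=[C:2]1Cl>>O=C1CCC[C@@H:4]2[CH:8]=[N:3][O:9][C@:2]12Cl`, and begin with what sits on each reacting atom. What does C2 carry in the ring partner, `O=C1CCC[CH:4]=[C:2]1Cl`? It carries a chlorine, and its other ring neighbour is the carbonyl carbon. C4, at the far end of the ring double bond, carries one hydrogen and is joined to a ring methylene. Count around this ring and you get six atoms: the carbonyl carbon, three methylene groups, C4 and C2.

What about the other partner, `[CH:8]#[N+:3][O-:9]`? It is a chain of three atoms. C8 bears one hydrogen and nothing else beside its triple bond to N3, N3 has a formal plus charge, and O9 has a formal minus charge.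

Which atoms can meet? You have two chain ends, C8 and O9, and two alkene carbons, C4 and C2. Which way round do they join? The product, `O=C1CCC[C@@H:4]2[CH:8]=[N:3][O:9][C@:2]12Cl`, tells you: C8 is bonded to C4, and O9 is bonded to C2. Two bonds form in this one step, C8-C4 and O9-C2, and the formal charges are gone from the drawing.

Now look at the atoms in the product. C2 has four neighbours, namely the chlorine, O9, C4 and the carbonyl carbon. C4 keeps its hydrogen and now has C8 as a neighbour. C8 keeps its hydrogen too and is double-bonded to N3. The two rings of the product share C4 and C2. At the saddle point, the reacting atoms C8, N3, O9, C2 and C4 form a ring of five atoms.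

So how high is the barrier to reach that saddle point?

Each number in a solvent rests on single points at the gas-phase geometries, in electronic energy at B3LYP-D3(BJ)/def2-SVP, and is set against the gas phase; the barrier is counted from the complex of the two partners; up to 0.5 kcal/mol counts as about the same.

For this addition, the calculation gives a barrier of 17.7 kcal/mol in the gas phase.

In the conductor-like model acetonitrile lowers the barrier by 2.9 kcal/mol and toluene lowers it by 1.3 kcal/mol.

The chlorine on C2 stays in place in the product as drawn.

In SMD acetonitrile lowers the barrier by 3.1 kcal/mol and toluene lowers it by 1.1 kcal/mol.

The carbonyl group next to C2 also stays as drawn.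

For each solvent the two continuum models, the conductor-like one and SMD, give barriers within 0.5 kcal/mol of each other.

Charges are IAO charges.

The labelled atoms are C8, N3 and O9 of the chain and C4 and C2 of the ring alkene: C8-C4 and O9-C2 form, C8-N3 drops to a double bond, and C4-C2 drops to a single bond.

The labelled atoms bear 0.20 e less charge, whatever its sign, at the transition state than at the reactant end of the path.

Take 100 steps computed alike whose labelled atoms bear over 0.10 e less charge, signs aside, at the transition state: acetonitrile in the conductor-like model lowers the barrier in 31 of them, leaves it about the same in 35 and raises it in 34; this step is among the 31 with the lower barrier; in SMD acetonitrile lowers this step's barrier.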